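Take the ring of five reacting atoms at the saddle point, the ring in which the bonds change, and read its atoms off the labels in this reaction: `C=CC[N:1]=[N+:2]=[N-:7].C[C:3](C)=[CH2:8]>>C=CC[N:1]1[N:2]=[N:7][CH2:8][C:3]1(C)C`. As drawn, from left to right, this step is a 1,3-dipolar cycloaddition of an azide to an alkene.

What are the two molecules? On the left you have allyl azide, `C=CC[N:1]=[N+:2]=[N-:7]`, and the alkene, `C=C(C)C`. Look at the azide and you see a chain of three nitrogens. N1 carries the allyl group and is drawn with a double bond to N2, and N2 has a double bond to N7. The formal charges are plus on N2 and minus on N7. The allyl group has a carbon-carbon double bond of its own, and you find that bond unchanged on the right of the arrow.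

Which atoms does the alkene bring? It brings C3 and C8, joined by a double bond. C3 bears two methyl groups, and C8 is a methylene end with two hydrogens. Around the ring at the saddle point, the reacting atoms stand in the order N1, N2, N7, C8, C3.

Which bonds must form? There are two of them: N1-C3 forms, and N7-C8 forms. You can read this straight from the labels: the nitrogen with the allyl group bonds to the carbon with the two methyl groups, and the end nitrogen bonds to the methylene carbon. What about the bonds already there? N1-N2 drops to a single bond, and C3-C8 drops to a single bond. And N2-N7? You see it drawn as a double bond on both sides of the arrow.

The product, `C=CC[N:1]1[N:2]=[N:7][CH2:8][C:3]1(C)C`, is neutral at every atom as drawn and holds a new ring of five atoms; N1 bears three single bonds, one of them to the allyl group, and C3 is a ring carbon with both methyl groups.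

B3LYP-D3(BJ)/def2-SVP for energies, geometries and harmonic frequencies alike, ideal gases at 298.15 K and 1 atm each; in this class two molecules meet at the saddle point, and barriers count from the separated molecules. The Gibbs free energy of activation is the electronic barrier plus the changes in zero-point energy and thermal enthalpy, plus the entropy term, which is minus the temperature times the change in entropy. 14.1 kcal/mol in electronic energy, 27.6 kcal/mol in free energy: a correction of +13.5 kcal/mol. Two molecules become one unit at the saddle point, so free motion turns into vibration: the entropy term alone comes to +13.2 kcal/mol. 470 reactions counted for the class: a median correction of +13.9 kcal/mol, four in five between +12.9 kcal/mol and +15.1 kcal/mol; here it lies inside that range. Among these reactions a correction of +13.9 kcal/mol brought the electronic barrier to the one in free energy, within a margin of 1.2 kcal/mol, in at least four cases in five. 14.1 kcal/mol plus 13.9 kcal/mol makes 28.0 kcal/mol; computed: 27.6 kcal/mol; the gap, 0.4 kcal/mol, lies inside the margin. On the same geometries the more reliable ωB97M-V/def2-TZVP gives this step an electronic barrier of 21.1 kcal/mol.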